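The groups at the reacting atoms can be read from the reaction as drawn: `O=[S@@:2](c1ccc(OC(F)(F)F)cc1)[O:1][CH2:8][CH:4]=[CH2:5]>>O=[S@:2](c1ccc(OC(F)(F)F)cc1)([CH2:5][CH:4]=[CH2:8])=[O:1]`.

As drawn, from left to right, this step is a [2,3] rearrangement of an allyl sulfinate to an allyl sulfone.

What does the left side hold? In the allyl sulfinate, S2 bears three groups: an unlabelled oxygen joined by a double bond, a benzene ring, and O1 joined by a single bond. The benzene ring carries a trifluoromethoxy group para to S2. O1 links S2 to C8, a methylene carbon. C8 is bonded to C4, which carries one hydrogen, and C4 is joined by a double bond to C5, a methylene end with no substituent beyond its two hydrogens.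

What does the right side hold? In the allyl sulfone, S2 bears four groups: two oxygens joined by double bonds, one of them O1, the benzene ring, and C5. C5 is a methylene carbon bonded to S2 and to C4, and C4 is joined by a double bond to C8, now the methylene end of the chain. Neither side carries a formal charge as drawn.

Which bonds are new, and which are gone? C5-S2 forms, joining sulfur to carbon. C8-O1 breaks, and O1 stays bonded to S2 alone.

What happens to the bonds between these? O1-S2 rises to a double bond. C4-C8 rises to a double bond. C5-C4 drops to a single bond.

Electronic energies in the gas phase are used throughout; only the level of the energy changes: the geometries are those of B3LYP-D3(BJ)/def2-SVP; each reaction energy is taken between the reactant and the product, each at its lowest located minimum.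

This step's reaction energy reads 1.3 kcal/mol at B3LYP-D3(BJ)/def2-SVP and -13.0 kcal/mol at ωB97M-V/def2-TZVP, a shift of -14.3 kcal/mol; the two levels give the reaction energy opposite signs.

In this class, with 97 steps counted, the same change of level shifts the reaction energy by -14.6 kcal/mol in the median, by -15.5 kcal/mol to -13.5 kcal/mol in eight of ten; among those counted, this step lies inside that span.

For a further step of this class, take 14.6 kcal/mol off the value at B3LYP-D3(BJ)/def2-SVP, and the result estimates its reaction energy at ωB97M-V/def2-TZVP; the margin is 1.1 kcal/mol, as far as that span reaches from the median; it is the shift's spread that the margin measures: how near either level comes to the true value is another matter.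

For this step the rule yields 1.3 kcal/mol less 14.6 kcal/mol, that is -13.3 kcal/mol; the calculation at ωB97M-V/def2-TZVP has -13.0 kcal/mol; 0.3 kcal/mol apart, inside the margin.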